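The question: what happens at the named atoms in the step `C[C:6]#[N+:2][N-:4]/[CH:8]=[C:10](/F)[CH3:3]>>C/[CH:6]=[N:2]/[N:4]=[CH:8]\[C:10](F)=[CH2:3]`, and how is its reaction energy corrected?

A methyl group sits on the nitrile carbon C6, and a fluorine sits on C10, the vinyl carbon that also carries the methyl carbon C3.

The step drawn here, read from left to right, is a [1,6] shift of hydrogen from a methyl group, cis to the dipole on the far carbon of the vinyl group, to the nitrile carbon of an N-vinyl nitrile imine, giving an azine.

This shift is one of two rival steps of this nitrile imine, and this calculation does not show it to beat the other, ring closure to a 4H-pyrazole.

The reactant `C[C:6]#[N+:2][N-:4]/[CH:8]=[C:10](\[CH3:3])F` is the nitrile imine: N2 bears a formal positive charge, N4 bears a formal negative charge, and a triple bond is drawn between C6 and N2. The product `[CH2:3]=[C:10](F)/[CH:8]=[N:4]\[N:2]=[CH:6]\C` is the azine, drawn with no formal charges. Counting C3 as position one, the chain runs through C10, C8, N4 and N2 to C6 at position six. H3-C3 breaks and H3-C6 forms, and these are the only bonds to hydrogen that change. N2-C6 is drawn as a double bond on the product side. C8-N4 rises to a double bond. C10-C8 drops to a single bond. C3-C10 rises to a double bond, which makes C3 a methylene end.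

Geometries, harmonic frequencies and energies are all computed at B3LYP-D3(BJ)/def2-SVP in the gas phase; in this class one molecule becomes another; for both reaction energies the reactant side's energy is taken off the product side's: a difference between the reactant and the product, each at its lowest located minimum.

This step's reaction energy is -18.4 kcal/mol in electronic energy and -17.9 kcal/mol with zero-point energy: a correction of +0.5 kcal/mol.

Zero-point energy is what vibrations hold even at absolute zero, and the correction is its change from the reactant side to the product side; as many molecules leave as entered, and what changes is how stiff the vibrations are.

Across all classes, over 17,607 computed steps in which one molecule becomes another (none larger than 26 non-hydrogen atoms), the corrections centre on a median of 0.0 kcal/mol, with four in five between -0.9 kcal/mol and +1.9 kcal/mol; so the rule by the count of molecules reads, for a step of no known class: its electronic reaction energy unchanged, with 1.9 kcal/mol as the margin.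

+0.7 kcal/mol is the median correction of 99 counted steps of this one class; four in five of them lie from +0.3 kcal/mol to +1.0 kcal/mol; this step's own correction lies inside that range.

The class's rule gives a further step's reaction energy with zero-point energy as its electronic reaction energy plus 0.7 kcal/mol, and its margin is 0.4 kcal/mol, and at least four in five of the counted corrections lie that near the median; what the margin covers is the correction's spread, not the error of a reaction energy; a class whose margin is over half of its median (0.4 kcal/mol on 0.7 kcal/mol) settles the correction's sign in four cases of five and leaves its size between +0.3 kcal/mol and +1.0 kcal/mol: the sign carries over, the amount does not.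

Here the rule by the count of molecules leaves -18.4 kcal/mol as it stands, and the calculation gives -17.9 kcal/mol: a gap of 0.5 kcal/mol, inside that rule's margin of 1.9 kcal/mol.

The class's rule, worked likewise: -18.4 kcal/mol plus 0.7 kcal/mol gives -17.7 kcal/mol, and that lies 0.2 kcal/mol from the computed -17.9 kcal/mol, inside the class's margin of 0.4 kcal/mol; the nearer estimate is the class's.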